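`C/[CH:4]=[CH:3]/CC#N.Clc1ccc([C:9](=[O:7])[O:1][OH:8])cc1>>C[C@@H:4]1[C@@H:3](CC#N)[O:8]1.Clc1ccc([C:9]([OH:7])=[O:1])cc1`

`C/[CH:4]=[CH:3]/CO.Clc1ccc([C:9](=[O:7])[O:1][OH:8])cc1>>C[C@@H:4]1[C@@H:3](CO)[O:8]1.Clc1ccc([C:9]([OH:7])=[O:1])cc1`

Taken from left to right as drawn, the one reaction is an epoxidation of an alkene by a peracid (the Prilezhaev reaction) and so is the other.

Same in both the cyanomethyl member and the hydroxymethyl member: the peracid on the left, the carboxylic acid on the right, and the named atoms whose bonds change. Left-hand side of each: an alkene with the double bond C4-C3 and a methyl group on C4, plus the peracid, which has the chain C9-O1-O8-H8, O7 doubly bonded to C9, and a chlorine-bearing aryl ring on C9. Right-hand side of each: an epoxide, with O8 bonded to both C3 and C4, plus the carboxylic acid, with the former H8 on O7. The epoxide ring has three members. C4-O8, C3-O8 and H8-O7 are new bonds on the right; O8-H8 and O8-O1 are lost. C4-C3 drops to a single bond, O1-C9 rises to a double bond, and C9-O7 drops to a single bond.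

The one changed group is the substituent on C3: cyanomethyl in the cyanomethyl member, hydroxymethyl in the hydroxymethyl member. On the left it sits on the alkene carbon C3, on the right on the ring carbon C3, so it stands on an atom whose bonds change on both sides. Its methylene carbon is bonded directly to C3. The cyano or hydroxyl end, the part that actually differs, stands one carbon away from C3.

Structures are not part of the comparison: reactants and products are the gas-phase ones in both media; lower means further towards the negative; at 1.0 kcal/mol or less apart, two reaction energies are too close to call; neither the kind of energy nor the level changes: each number is an electronic reaction energy at B3LYP-D3(BJ)/def2-SVP; either member's reaction energy is a difference between the separate, relaxed molecules of the two sides: right-hand side less left-hand side.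

For the reaction energy in the gas phase the calculation returns -50.5 kcal/mol for the cyanomethyl member and -53.5 kcal/mol for the hydroxymethyl member: a difference of 3.0 kcal/mol, and the hydroxymethyl member lies lower.

The cyanomethyl member's reaction energy in a conductor-like polarizable continuum model of acetonitrile amounts to -53.5 kcal/mol, the hydroxymethyl member's to -55.3 kcal/mol, so that the hydroxymethyl member lies 1.8 kcal/mol lower.

The difference, the hydroxymethyl member's reaction energy less the cyanomethyl member's, is itself a reaction energy: that of a formal exchange, the hydroxymethyl member's reaction run forwards and the cyanomethyl member's run backwards.

The step from the gas phase to the conductor-like model of acetonitrile changes the reaction energy of the cyanomethyl member by -3.0 kcal/mol and that of the hydroxymethyl member by -1.8 kcal/mol: the difference goes from -3.0 kcal/mol to -1.8 kcal/mol, a change of 1.2 kcal/mol.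

Within the class (570 counted pairs from 412 reactions), the median shift of a reaction energy is 2.7 kcal/mol in size, the median change of a difference 0.3 kcal/mol; eight in ten differences change by 0.8 kcal/mol or less; a lower member can be named in the gas phase in 314 pairs: in the conductor-like model of acetonitrile the same member is lower in 288, the other in none, and the call is too close in 26; this pair is part of that count.

If a further pair from the class is to be judged, the difference in the gas phase is kept as the estimate in the conductor-like model of acetonitrile, with 0.8 kcal/mol either way covering eight cases out of ten; the ranking is kept in 288 of 314 ranked pairs; one reaction energy alone shifts by 2.7 kcal/mol in the median, at least double the 0.3 kcal/mol of a difference; agreement between the two settings is counted; the accuracy of the continuum model is a separate matter.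

In this pair the difference changes by 1.2 kcal/mol, outside the rule's 0.8 kcal/mol; the ranking is the same both times: the hydroxymethyl member lies lower in the gas phase and in the conductor-like model of acetonitrile.

How often such an estimate holds was counted on some computed cases of the class; for further cases it may hold less often.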